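The five-membered ring of `C[C:9]1(N)[N:6]=[CH:4]O[NH:5]1` runs through C9, N6, C4, the ring oxygen and N5. C9 is the saturated ring carbon between N6 and N5, and it bears an amino group and a methyl group. The companion `N[CH:9]1[N:6]=[CH:4]O[NH:5]1` differs in one place: hydrogen stands on C9 in place of the methyl group. Both rearrange in the same way, drawn for the methyl member as `C[C:9]1(N)[N:6]=[CH:4]O[NH:5]1>>C/[C:9](N)=[N:6]\[CH:4]1O[NH:5]1`. C9-N5 breaks and N5-C4 forms, closing a three-membered ring of C4, the oxygen and N5. C4-N6 drops to a single bond and C9-N6 rises to a double bond. The varied group sits directly on C9, an atom that gives up one ring bond and gains double-bond character toward N6.

The forecaster pictured C9 passing from a saturated carbon toward a flat one. It reasoned that positive character would build on C9 during the stretching of C9-N5. A methyl group should help such a carbon, and hydrogen should give no such help. The methyl reactant should also start from a less comfortable minimum and should find relief when the ring opens. The forecaster concluded that the methyl member would have the lower barrier by a definite margin.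

Energies are given in electronic energy at ωB97M-V/def2-TZVP//B3LYP-D3(BJ)/def2-SVP in the gas phase, unless something else is named, and a barrier is counted from the minimum at the reactant end of the path. The blind forecast that the methyl member would have the lower barrier does not hold: the barrier in electronic energy above the minimum at the reactant end of the path at ωB97M-V/def2-TZVP//B3LYP-D3(BJ)/def2-SVP in the gas phase for the methyl member, 63.9 kcal/mol, is higher than that for the hydrogen member, 62.8 kcal/mol. As for the size of the gap, the blind forecast of 2.5 kcal/mol for the gap by which the methyl member would lie below the other, both barriers taken in electronic energy above the minimum at the reactant end of the path at ωB97M-V/def2-TZVP//B3LYP-D3(BJ)/def2-SVP in the gas phase, came out 3.6 kcal/mol too large. Between the two members, the barrier in electronic energy above the minimum at the reactant end of the path at ωB97M-V/def2-TZVP//B3LYP-D3(BJ)/def2-SVP in the gas phase of the methyl member lies 1.1 kcal/mol above that of the hydrogen member.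

At the transition state of each member the reacting atoms form a ring of four atoms. The transition state is central in both members. The varied group stands on C9. The bond to ask about now is C9-N5, the one that C9 gives up. C9-N5 at the transition state of the hydrogen member, 2.37 Å, is shorter than that bond at the transition state of the methyl member, 2.49 Å. The other bond to inspect is N5-C4, and progress along each bond needs a measure. Bond orders are Wiberg bond orders in the IAO basis, at B3LYP-D3(BJ)/def2-SVP. The two members are about the same in the N5-C4 distance and the mean share of their change in bond order that the two forming and breaking bonds have made, all at the transition state. Inside each member the two bonds can be set against each other. At the transition state of the hydrogen member, N5-C4 is less advanced than C9-N5, and C9-N5 is further along than N5-C4 at the transition state of the methyl member. How evenly the two bonds change is the next question. The synchronicity at the transition state of the hydrogen member, 0.54, is larger than that at the transition state of the methyl member, 0.47. The step ends in the three-membered ring, with C4 bound to the oxygen and N5 and the open chain through N6 and C9 attached to C4. At that end, the reaction energy in electronic energy between the minima at the two ends of the path at ωB97M-V/def2-TZVP//B3LYP-D3(BJ)/def2-SVP in the gas phase for the methyl member, 16.7 kcal/mol, is higher than that for the hydrogen member, 14.4 kcal/mol. Which bond length at the transition state goes along with the barrier in this pair? In this pair the lower barrier in electronic energy above the minimum at the reactant end of the path at ωB97M-V/def2-TZVP//B3LYP-D3(BJ)/def2-SVP in the gas phase goes with the shorter C9-N5 distance at the transition state.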